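`Fc1c(F)c(F)c([C:7]([CH:6]=[C:4]=[O:10])=[O:8])c(F)c1F.C[C:2]#[CH:9]`

A pentafluorophenyl ring sits on C7 and a methyl group on C2 in the reaction as drawn, `Fc1c(F)c(F)c([C:7]([CH:6]=[C:4]=[O:10])=[O:8])c(F)c1F.C[C:2]#[CH:9]>>C[c:2]1[o:8][c:7](-c2c(F)c(F)c(F)c(F)c2F)[cH:6][c:4](=[O:10])[cH:9]1`. The step drawn here, read from left to right, is a [4+2] cycloaddition of an alpha-oxoketene with an alkyne to a 4H-pyran-4-one.

In the alpha-oxoketene, C7 is the carbon of a ketone: it holds O8 by a double bond and is joined to the pentafluorophenyl ring on one side and to C6 on the other. C6 bears one hydrogen and stands between C7 and C4. C4 is the central carbon of the ketene unit, with one double bond to C6 and another to O10. The atoms O8, C7, C6 and C4 make up the four-atom unit of the cycloaddition. The other partner is propyne, a terminal alkyne: C2 carries the methyl group, C9 carries one hydrogen, and a triple bond joins the two. Two bonds form: O8-C2 joins the ketone oxygen to the alkyne carbon with the methyl group, and C4-C9 joins the central ketene carbon to the alkyne carbon with the hydrogen. Within the chain of the alpha-oxoketene, C7-C6 rises to a double bond, O8-C7 drops to a single bond and C6-C4 drops to a single bond. C2-C9, a triple bond in propyne, is a double bond in the product. O10-C4 is drawn as a double bond on both sides. The product has a new six-membered ring of O8, C2, C9, C4, C6 and C7, with O10 outside the ring on C4.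

The geometries come from B3LYP-D3(BJ)/def2-SVP; the barriers, electronic energies in the gas phase, count from the separated molecules. The barrier of this step: 18.9 kcal/mol at M06-2X/def2-TZVP; 18.2 kcal/mol at ωB97M-V/def2-TZVP; the move, -0.7 kcal/mol. Over 47 steps of the class, computed alike, that change has a median of -0.8 kcal/mol; its middle eight tenths run from -1.6 kcal/mol to -0.2 kcal/mol: this step lies inside that span. The barrier at M06-2X/def2-TZVP with the class's median added came within 0.8 kcal/mol of the barrier at ωB97M-V/def2-TZVP in eight of ten or more of these steps: allow for as much on a next step of the class. Held against this step: the sum, 18.1 kcal/mol, lies 0.1 kcal/mol from the barrier at ωB97M-V/def2-TZVP, 18.2 kcal/mol: inside the allowance.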